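What the forecaster could see: the structures, the bonds that change, the level, the medium and what was asked. What it could not see: any number from the calculation. Let me read the drawing the way it had to.

The reaction as drawn is `O=C1CC[N+:8](=[CH2:3])[N-:5]1.C[C:7](C1CC1)=[CH2:4]>>C[C@:7]1(C2CC2)[N:5]2C(=O)CC[N:8]2[CH2:3][CH2:4]1`.

The step drawn here, read from left to right, is a 1,3-dipolar cycloaddition of an azomethine imine to an alkene.

Partner A is `[CH2:3]=[N+:8]1CCC(=O)[N-:5]1`, which bears C3, N5 and N8, and partner B is `[CH2:4]=[C:7](C)C1CC1`, which bears C4 and C7.

Partner A carries a five-membered ring that holds a carbonyl group and two nitrogens. N5 sits next to the carbonyl carbon and bears the formal negative charge. N8 bears the formal positive charge and is double-bonded to the methylene carbon C3. In partner B, C7 carries a methyl group and a cyclopropyl group, and C4 is the plain methylene end of the double bond. Two bonds form, C3-C4 and N5-C7. C3-N8 drops to a single bond and C4-C7 drops to a single bond. In the product two five-membered rings share a nitrogen-nitrogen bond, and C7 is a quaternary centre.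

The forecaster reasoned from polarity. It reasoned that C3 would be the electrophilic end of partner A and that C4 would be the nucleophilic end of partner B. The forecaster thought C4 would also be the easier carbon to reach. It argued that the methyl and cyclopropyl groups would both stabilize positive character at C7 as C4 pushed electrons toward C3. The forecaster expected C3-C4 to be fairly advanced at the transition state and N5-C7 to be still long. The forecaster concluded that the transition state would be central because C3-C4 would be partly formed while N5-C7 would be still largely open. For the barrier, the cyclopropyl group should help by delocalizing the cationic character developing at C7. The forecaster reasoned that building the quaternary centre at C7 would push the barrier back up.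

Now to the calculation. The path runs in one stage.

Next, how high is the top? For the energies, unless something else is named, barriers are counted from the complex of the two partners and given in electronic energy, in the gas phase, at ωB97X-D/def2-TZVP//B3LYP-D3(BJ)/def2-SVP. The climb comes out as a 16.1 kcal/mol barrier above the complex of the two partners, in electronic energy at ωB97X-D/def2-TZVP//B3LYP-D3(BJ)/def2-SVP in the gas phase.

The blind forecast of 18.5 kcal/mol for the barrier in electronic energy above the complex of the two partners at ωB97X-D/def2-TZVP//B3LYP-D3(BJ)/def2-SVP in the gas phase came out 2.4 kcal/mol too high.

What does it cost to distort the partners? The electronic distortion energy of partner A at B3LYP-D3(BJ)/def2-SVP in the gas phase, 14.1 kcal/mol, is larger than that of partner B, 8.6 kcal/mol. Once in those shapes, the two meet with an electronic interaction energy of -21.9 kcal/mol between the two distorted partners at the transition state at B3LYP-D3(BJ)/def2-SVP in the gas phase. Which orbital pair stands closer in energy? The gap from the HOMO of partner B to the LUMO of partner A at B3LYP-D3(BJ)/def2-SVP, 4.9 eV, is smaller than the gap from the HOMO of partner A to the LUMO of partner B at B3LYP-D3(BJ)/def2-SVP, 6.6 eV. Over the whole step the calculation arrives at a reaction energy that comes to -36.1 kcal/mol between the minima at the two ends of the path, in electronic energy at ωB97X-D/def2-TZVP//B3LYP-D3(BJ)/def2-SVP in the gas phase.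

Geometry comes next, one forming bond at a time. The optimised structure shows C3-C4 at 2.11 Å at the transition state, and for comparison the path ends with C3-C4 at 1.53 Å at the product end of the path.

The blind forecast of 2.15 Å for C3-C4 at the transition state came out 0.04 Å too long, which counts as a hit.

The other forming bond appears with N5-C7 at 2.41 Å, and the path ends with N5-C7 at 1.47 Å at the product end of the path.

The blind forecast of 2.50 Å for N5-C7 at the transition state came out 0.09 Å too long, which counts as a hit.

The motion across the top is worth a look too. The saddle point has a single imaginary frequency of 352i cm-1. C3-C4 makes up 78% of the stretching of the two forming bonds in the imaginary mode, and N5-C7 makes up 22% of the stretching of the two forming bonds in the imaginary mode.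

That leaves the question of how far each bond has come. For this, charges are IAO charges and bond orders are Wiberg bond orders in the IAO basis, at B3LYP-D3(BJ)/def2-SVP. The two forming bonds show a C3-C4 bond order of 0.43 at the transition state and an N5-C7 bond order of 0.22. The two bonds that were drawn double show a C3-N8 bond order of 1.36 and a C4-C7 bond order of 1.48. Put on a scale of progress, C3-C4 stands at 43% of its change in bond order, and N5-C7 stands at 23% of its change in bond order. On average the two forming bonds stand at 33% of their change in bond order.

As for where the saddle point sits on the path, the blind forecast that the transition state would be central does not hold: the transition state is early.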